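`C=CC[N:2]=[N+:8]=[N-:4].c1coc(C[C:7]#[CH:6])n1>>C=CC[n:2]1[n:8][n:4][c:7](Cc2ncco2)[cH:6]1`

`COC[N:2]=[N+:8]=[N-:4].c1coc(C[C:7]#[CH:6])n1>>COC[n:2]1[n:8][n:4][c:7](Cc2ncco2)[cH:6]1`

The two reactions shown share their class: either one, taken from left to right as drawn, is a 1,3-dipolar cycloaddition of an azide to an alkyne.

The allyl member and the methoxymethyl member start from the same alkyne: C6 is its terminal carbon, with a hydrogen on it, and C7 is tied through a methylene group to an oxazole ring. Beside that alkyne, each left-hand side has an organic azide, a chain of three nitrogens, N2, N8 and N4, with the substituent on N2. Each right-hand side is one molecule, built around a five-membered ring of N2, N8, N4, C7 and C6. It has two bonds that the left-hand side lacks: N2-C6 forms and N4-C7 forms. The drawn triple bond C6-C7 is gone, and those two carbons are now neighbours in the ring. The drawn double bond N2-N8 is gone as well, and those two nitrogens are also ring neighbours. The one group that changes is the substituent on N2: allyl in the allyl member, methoxymethyl in the methoxymethyl member. On both sides this group sits directly on an atom whose bonds change: on the left-hand side on the end nitrogen of the azide, on the right-hand side on the ring nitrogen flanked by N8 and C6.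

Structures are not part of the comparison: reactants and products are the gas-phase ones in both media; a reaction energy is, for both members, the difference between the separate, relaxed molecules of the two sides, left-hand side subtracted from right-hand side; the four reaction energies are electronic energies, computed at B3LYP-D3(BJ)/def2-SVP; reaction energies are ranked with their signs, the more negative being the lower, and not ranked at 1.0 kcal/mol or less apart.

Taken in the gas phase, the reaction energy is -78.4 kcal/mol in the allyl member's case and -77.8 kcal/mol in the methoxymethyl member's; with a difference of 0.6 kcal/mol no lower member is named.

The allyl member has a reaction energy of -78.5 kcal/mol in a conductor-like polarizable continuum model of acetonitrile, the methoxymethyl member one of -77.3 kcal/mol, so that the allyl member lies 1.2 kcal/mol lower.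

Run the methoxymethyl member's reaction forwards and the allyl member's backwards, on paper: the energy of that exchange is the methoxymethyl member's reaction energy less the allyl member's.

The allyl member's reaction energy shifts by -0.1 kcal/mol between the gas phase and the conductor-like model of acetonitrile; the methoxymethyl member's shifts by +0.5 kcal/mol; that takes the difference from +0.6 kcal/mol to +1.2 kcal/mol: a change of 0.6 kcal/mol.

In this class, where 420 pairs of 327 reactions are counted, the median sizes are 1.2 kcal/mol for the shift of a reaction energy and 0.4 kcal/mol for the change of a difference; in eight pairs out of ten the change stays at 1.0 kcal/mol or less; 264 pairs can be ranked in the gas phase, and in the conductor-like model of acetonitrile the ranking is unchanged in 215, reversed in 1 and lost, as too close, in 48; the pairs counted for the class include this pair.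

For a pair of the class that was not counted, take the difference as it stands in the gas phase and use that value in the conductor-like model of acetonitrile: eight pairs out of ten stay within 1.0 kcal/mol; of the 264 ranked pairs the ranking survives in 215; single reaction energies are shifted at least twice as much, 1.2 kcal/mol against 0.4 kcal/mol in the median; the 1.0 kcal/mol reflects how the differences scatter, not how accurate the continuum model is.

For this pair the rule is off by 0.6 kcal/mol, a miss within the 1.0 kcal/mol that covers eight pairs in ten; the call is too close in the gas phase; in the conductor-like model of acetonitrile the lower reaction energy belongs to the allyl member.

How often such an estimate holds was counted on some computed cases of the class; for further cases it may hold less often.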